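`[Rh+2:3]<-1<-2<-3<-4(<-[n:5]5c(-c6cc7CN(C(c7c(C)[cH:1]6)=O)[C@@H](C)C6CC6)cnc6c5cc[nH]6)([O:6]C(C(C)(C)C)=[O:4])<-[cH-]5[cH]1[cH]2[cH]3[cH]45`

The organic partner is a benzene ring fused to a lactam and carrying a pyrrolopyrazine, and it is held on rhodium through the pyrazine nitrogen N5. You asked what happens to it here, and this is the step: `[Rh+2:3]<-1<-2<-3<-4(<-[n:5]5c(-c6cc7CN(C(c7c(C)[cH:1]6)=O)[C@@H](C)C6CC6)cnc6c5cc[nH]6)([O:6]C(C(C)(C)C)=[O:4])<-[cH-]5[cH]1[cH]2[cH]3[cH]45>>[Rh+2:3]<-1<-2<-3<-4<-5(<-[cH]6[cH]4[cH-]3[cH]2[cH]16)(<-[O:6]=C(C(C)(C)C)[OH:4])[c:1]1c(C)c2c(cc1-c1[n:5]5c3cc[nH]c3nc1)CN(C2=O)[C@@H](C)C1CC1`. The step is a carbon-hydrogen cleavage at rhodium in which a bound carboxylate takes the hydrogen. By the drawing, Rh3-C1 and H1-O4 form, and C1-H1 breaks. The origin of both geometries and energies is OrbMol v2, which is a neural network potential.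

On the benzene ring, C1 has the pyrrolopyrazine-bearing carbon on one side and a methyl-bearing carbon on the other, and the lactam nitrogen carries a cyclopropyl-bearing ethyl group. The ligands of Rh3 at the start include cyclopentadienyl and pivalate. O6 sits on the metal, and O4 is the other oxygen on the same carbon. Does C1 wait at a distance from the metal before the hydrogen leaves? At the start C1 touches Rh3, although the drawing gives no bond. What charge does the model carry? The complex is a singly charged cation, taken without a counterion.

Now follow the atoms through the three points, starting with the carbon coming onto the metal. Rh3-C1 passes from 2.43 Å in the first minimum to 2.18 Å at the saddle point and to 2.05 Å in the second minimum. How far has the hydrogen travelled at the top? C1-H1 is 1.09 Å in the first minimum and 1.29 Å in the transition state, and H1-O4 is 1.37 Å in the transition state and 0.98 Å in the second minimum. Does the carboxylate keep its hold on rhodium meanwhile? Rh3-O6 reads 2.06 Å in the transition state, against 2.02 Å in the first minimum and 2.13 Å in the second minimum. What path does the hydrogen take between C1 and O4? At the saddle point the angle C1-H1-O4 comes to 168°. The new ring runs through Rh3, N5 and C1. What angles frame the metal? The angle O6-Rh3-C1 is 100° at the transition state, and at the transition state the angle N5-Rh3-C1 is 77°, in the second minimum 79°.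

Now the energies. OrbMol v2 approximates ωB97M-V/def2-TZVPD, and a small network trained at this level on similar steps corrected its electronic energies. Where does the count begin? The barrier starts from the form with a free carboxylate arm, not from the chelate. The zero is the first minimum, in gas-phase electronic energy. The forward step has a barrier of 4.5 kcal/mol. One initial conformer underlies the barrier. The second minimum sits 12.9 kcal/mol below the first. From there this step carries a barrier of 17.4 kcal/mol for the way back. One last thing to keep in mind when you read these figures: zero-point energy is not part of the electronic energies, and a hydrogen moves in this step.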